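Let us read the groups on the board, taking our time: `CC(C)(C)[N+:7](=[CH2:3])[O-:9].COC(=O)[CH:4]=[CH2:2]>>COC(=O)[C@@H:4]1[O:9][N:7](C(C)(C)C)[CH2:3][CH2:2]1`.

N7 carries a tert-butyl group and the formal positive charge. O9 sits on N7 and carries the formal negative charge. C3 is a methylene end with a double bond to N7. On the other partner, C4 holds one hydrogen and the methoxycarbonyl group, and C2 is the methylene end of the double bond.

As drawn, from left to right, this step is a 1,3-dipolar cycloaddition of a nitrone to an alkene.

Two bonds form, C3-C2 and O9-C4. C3-C2 joins the two methylene ends. O9-C4 puts the oxygen on the carbon that bears the methoxycarbonyl group. C3-N7 drops to a single bond, and C2-C4 drops to a single bond. Reading round the drawn product, C4, O9, N7, C3 and C2 make a ring of five atoms, with the tert-butyl group still on N7 and the methoxycarbonyl group still on C4. The calculation follows an endo, s-cis transition state, with methoxycarbonyl as the group that endo refers to.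

Three things stay open on the board: the place of the transition state, its height, and the order in which the bonds move. We fix our terms now. By bond order is meant the Wiberg bond order in the IAO basis. The setting, unless another is named: electronic energy, B3LYP-D3(BJ)/def2-SVP, the gas phase, with a barrier measured from the complex of the two partners.

Do the two new bonds change together or one after the other? Along the path C3-C2 changes before O9-C4. Along the path the bonds change in one stage. Where on the path does each new bond reach the midpoint of its change? C3-C2 is half changed at 42% of the stretch of the path in which the bonds change, and O9-C4 is half changed at 68% of that stretch.

Where does the transition state lie? The transition state comes at 42% of that stretch. We look now at C3 and C2, then at O9 and C4. Once 42% of the stretch of the path in which the bonds change lies behind, the electronic energy at B3LYP-D3(BJ)/def2-SVP in the gas phase has come to 9.3 kcal/mol above the complex of the two partners; C3-C2 measures 2.00 Å (bond order 0.51), O9-C4 measures 2.30 Å (0.25).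

How high is this climb? In the calculation it comes out as a barrier of 9.3 kcal/mol at B3LYP-D3(BJ)/def2-SVP in the gas phase, in electronic energy, above the complex of the two partners. Beside it stands a barrier of 13.8 kcal/mol at ωB97M-V/def2-TZVP//B3LYP-D3(BJ)/def2-SVP in the gas phase, in electronic energy, above the complex of the two partners.

How far have the forming bonds travelled at the transition state? At the transition state the two forming bonds stand, on average, at 38% of their change in bond order; under 40% counts as early and over 60% as late, so it is early; the per cent of the stretch measures something else, the place on the way. And which of the two has come further there? C3-C2 is further along than O9-C4 at the transition state.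

We go on along the path and look again at C3-C2 and O9-C4. Once 77% of the stretch of the path in which the bonds change lies behind, the electronic energy at B3LYP-D3(BJ)/def2-SVP in the gas phase has come to 0.5 kcal/mol below the complex of the two partners; C3-C2 measures 1.60 Å (bond order 0.90), O9-C4 measures 1.91 Å (0.58). At 77% of that stretch the path is not yet at its end: the energy there lies 17.1 kcal/mol above the minimum at the product end of the path. The calculation gives a -17.6 kcal/mol reaction energy at B3LYP-D3(BJ)/def2-SVP in the gas phase, in electronic energy, between the minima at the two ends of the path.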